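Let us put the reaction on the board before anything else: `C=C1C(=O)O[C@@H]([C@@](OCC(F)(F)F)([O-:8])[NH2+:7]CCC)[C@@H]1CCC.c1cc[nH:1][c:10](=[O:5])c1>>C=C1C(=O)O[C@@H]([C@@](OCC(F)(F)F)([OH:8])[NH:7]CCC)[C@@H]1CCC.c1cc[n:1][c:10]([OH:5])c1`. The drawing shows a proton relay by way of 2-pyridone that turns a zwitterionic tetrahedral adduct into the neutral form.

The forecaster thought at once of the separated charges: in the gas phase they should be highly unfavourable. It reasoned that neutralising the adduct should release a great deal of energy. It expected that release to remain even after paying for what it mistook for the less favourable tautomer of the pyridone; in the gas phase, the free hydroxy form is in fact slightly the more stable. The forecaster concluded that so downhill a step should pay mainly for reorganising its weak contacts with the pyridone and for moving the two protons in a coordinated way.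

The forecaster judged O8 to be by far the strongest base present and the hydrogen on N1 to be fairly acidic. It expected H1 to sit closer to O8 than to N1 at the saddle point. The forecaster argued that O5 should turn strongly basic only once H1 had left the pyridone. H7 was expected to sit nearer N7 or evenly between N7 and O5 in the transition structure.

Let us read the board once more, slowly. The substrate has a five-membered ring with an exocyclic methylene group and a propyl chain. Its tetrahedral carbon carries O8 with the formal negative charge, N7 with the formal positive charge, and a trifluoroethoxy group. The pyridone is a ring of six atoms. It carries H1 on N1 and O5 on C10. As drawn, O8-H1 and H7-O5 form, and N7-H7 and N1-H1 break.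

Now we turn to the calculation. Both energies and geometries were taken from a neural network potential, OrbMol v2. For the whole board, barriers count from the minimum on the reactant side, as gas-phase electronic energy; in that minimum the molecules lie together as a single complex.

Across the step, the calculation finds a reaction energy of -3.0 kcal/mol, between the two end minima, with the products still together as one complex. The climb comes out as a 5.4 kcal/mol barrier. The blind guess of 2.5 kcal/mol for the barrier was 2.9 kcal/mol too low. The barrier starts from one conformer and arrangement of the partners, and a lower one is not ruled out.

Let us draw three columns and take the two bonds that break. On the left we write N7-H7 measuring 1.05 Å in the path's first minimum and N1-H1 measuring 1.05 Å in the path's first minimum. In the middle column, N7-H7 at the saddle, 1.15 Å, is shorter than N1-H1, 1.35 Å. Bond orders go beside those lengths, and here GFN2-xTB provided the bond orders, of Wiberg's kind. The middle column carries an N7-H7 bond order of 0.61 in the transition state and an N1-H1 bond order of 0.37. The pyridone's O5-C10 gets a line of its own, with an O5-C10 bond order of 1.36.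

Now for the two bonds that form, where the right-hand column fills in. For the bond on O8, we write O8-H1 measuring 0.99 Å at the path's end on the right. In the middle go an O8-H1 bond order of 0.50 at the saddle and O8-H1 measuring 1.15 Å in the transition structure. The forecast of 1.12 Å for O8-H1 ended up 0.03 Å too short.

That leaves the bond on O5. On the right of the board stands H7-O5 measuring 1.00 Å in the path's last minimum. The middle column takes an H7-O5 bond order of 0.26 at the saddle point and H7-O5 measuring 1.39 Å in the transition state. The guess of 1.40 Å for H7-O5 proved 0.01 Å too long. The potential mimics ωB97M-V with def2-TZVPD. To agree with DFT on steps of this kind, the energy of the saddle point was lowered by three tenths of a kcal/mol. Electronic energies include no zero-point energy, and a hydrogen moves in this step.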